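Notes to self on a ring contraction, forecast against calculation. What the forecaster could see: the two drawn structures, the list of bonds that change, and the level and medium it was asked about. What it could not see: any energy, any length, any bond order from the calculation.

The structures themselves. The reactant is `C[C:8]1=[CH:9][C:6](=O)[CH:1]=N1`, a ring of five atoms made of C8, C9, C6, C1 and the nitrogen. C8 carries the methyl group, C6 carries the carbonyl oxygen, and C1 lies between C6 and the nitrogen. The product is `C[C:8]1([CH:9]=[C:6]=O)N=[CH:1]1`. Here C8, C1 and the nitrogen make a ring of three atoms, and C9 and C6 hang off C8 as a ketene arm. To get from one to the other, C6-C1 breaks and C8-C1 forms as a new bond. C1 stays on the nitrogen and moves from C6 over to C8. As drawn, C8-C9 drops to a single bond and C6-C9 rises to a double bond. At the transition state the reacting atoms C8, C9, C6 and C1 form a ring of four atoms.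

Now the forecast. The forecaster pictured the step as a shift of C1 across the three-carbon fragment, joined with the cleavage at C6. The forecaster judged the reactant ring to be a comfortable conjugated system, probably wrongly, since the ring is an azacyclopentadienone, conjugated but reactive and with some antiaromatic character. It thought the product would be costly, since a three-membered ring with a double bond inside it and a ketene would both have to be built. The forecaster concluded that the saddle point should look like the product. The breaking bond was expected to be stretched a good way, and the new bond was expected to have shortened clearly from the cross-ring distance. The forecaster argued that the carbonyl oxygen could help the growing ketene, and that this help would not make up for the cost of the small ring. For the barrier, the forecaster reasoned that shifts of this kind should be hard to begin with, and that building the small ring would add to the cost.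

On to the calculation, geometry before energy. The optimised saddle point has a single imaginary frequency of 680i cm-1, and the path runs in one stage. For the new bond the structure shows C8-C1 at 1.74 Å at the transition state, to be set beside C8-C1 at 1.45 Å at the product end of the path. On this distance, the blind forecast of 1.85 Å for C8-C1 at the transition state came out 0.11 Å too long, which counts as a hit. The bond that opens starts with C6-C1 at 1.54 Å at the reactant end of the path and the saddle point has C6-C1 at 2.16 Å at the transition state. The forecast of 2.15 Å for C6-C1 came out 0.01 Å too short, which counts as a hit. In the imaginary mode C8-C1 makes up 49% of the stretching of the two forming and breaking bonds in the imaginary mode.

Next question: how far have the bonds come at the saddle point? A convention I need for this: by bond order is meant the Wiberg bond order in the IAO basis, by charge the IAO charge, at B3LYP-D3(BJ)/def2-SVP. For the two bonds of the shift, C8-C1 stands at 57% of its change in bond order at the transition state, and C6-C1 stands at 69% of its change in bond order. Worth noting as well that on average the two forming and breaking bonds stand at 63% of their change in bond order. The two bonds of the ketene arm come with a C6-C9 bond order of 1.51 and a C8-C9 bond order of 1.14. Regarding where the saddle point lies along the path, the blind forecast that the transition state would be late holds: the saddle point is late.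

Charges, for completeness. C6 carries a charge of 0.34 e on C6 at the reactant end of the path and then a charge of 0.39 e on C6 at the transition state. C8 carries a charge of 0.17 e on C8 at the reactant end of the path and then a charge of 0.24 e on C8 at the transition state.

Finally the energies. Convention for these: the level is ωB97M-V/def2-TZVP//B3LYP-D3(BJ)/def2-SVP in the gas phase and the energies are given in electronic energy, unless something else is named; a barrier is counted from the minimum at the reactant end of the path. Between the two minima the calculation finds a reaction energy in electronic energy between the minima at the two ends of the path at ωB97M-V/def2-TZVP//B3LYP-D3(BJ)/def2-SVP in the gas phase that comes to 37.5 kcal/mol. The climb to the saddle point comes out as a 73.0 kcal/mol barrier in electronic energy above the minimum at the reactant end of the path at ωB97M-V/def2-TZVP//B3LYP-D3(BJ)/def2-SVP in the gas phase. For that height, the blind forecast of 48.0 kcal/mol for the barrier in electronic energy above the minimum at the reactant end of the path at ωB97M-V/def2-TZVP//B3LYP-D3(BJ)/def2-SVP in the gas phase came out 25.0 kcal/mol too low.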